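The forecaster could see the two drawn structures, the list of bonds that change, and the level and medium at which the answer was wanted; it could see no energy, no length and no frequency. The reactant `N[C:7](=[O:8])[N:2](O)[C:9](N)=O` has N2 bonded to a hydroxyl group and to two carbonyl carbons, C7 and C9, each of which also carries an amino group. In the product `N/[C:7]([O:8][C:9](N)=O)=[N:2]\O` the carbamoyl group built on C9 sits on O8. Read off the drawings, C9-O8 forms and N2-C9 breaks, while N2-C7 rises to a double bond and C7-O8 drops to a single bond. O8, C7, N2 and C9 are linked in sequence, so the reacting atoms close a ring of four atoms at the transition state.

The forecaster reasoned that a shift through so small a ring has a poor orbital arrangement, so that the barrier should be high. It reasoned that O8 is a weak nucleophile and that the amino group on C9 deactivates this carbon toward addition, which should add to the cost. The hydroxyl group on N2 was expected to help somewhat by making N2 a better leaving group than a plain amide nitrogen. On the energy balance, the forecaster argued that exchanging an amide linkage for an imidate ester linkage should cost energy. The forecaster inferred that the transition state would therefore lie on the product side. The forecaster pictured both partial bonds of the ring as stretched, and it guessed the breaking one to be the longer of the two.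

The geometry comes before any energy. The calculation starts from N2-C9 at 1.47 Å at the reactant end of the path and ends with C9-O8 at 1.37 Å at the product end of the path. At the saddle point between them it gives 1.82 Å for C9-O8 and 1.95 Å for N2-C9 at the transition state, and the structure has a single imaginary frequency of 395i cm-1. Within that mode, of the stretching of the two forming and breaking bonds in the imaginary mode, C9-O8 makes up 67%.

How far the bonding has changed needs a definition: by bond order is meant the Wiberg bond order in the IAO basis, by charge the IAO charge, at B3LYP-D3(BJ)/def2-SVP. The calculation finds C9-O8 with a bond order of 0.42 at the transition state and N2-C9 with a bond order of 0.36. The two bonds of the ring that stay intact appear as N2-C7 with a bond order of 1.41 and C7-O8 with a bond order of 1.26. As a measure of the position along the path, the two forming and breaking bonds have made 51% of their change in bond order on average. The migrating carbon carries a charge of 0.52 e on C9 at the reactant end of the path and a charge of 0.56 e on C9 at the transition state. For the nitrogen it leaves, the calculation gives a charge of -0.12 e on N2 at the reactant end of the path and a charge of -0.23 e on N2 at the transition state.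

The height of the saddle point is the remaining question, and a convention is needed for it: energies are given in electronic energy at ωB97M-V/def2-TZVP//B3LYP-D3(BJ)/def2-SVP in the gas phase, unless something else is named, and a barrier is counted from the minimum at the reactant end of the path. The calculation gives a barrier of 37.7 kcal/mol in electronic energy above the minimum at the reactant end of the path at ωB97M-V/def2-TZVP//B3LYP-D3(BJ)/def2-SVP in the gas phase. For the balance between the two ends it gives a reaction energy of 3.6 kcal/mol in electronic energy between the minima at the two ends of the path at ωB97M-V/def2-TZVP//B3LYP-D3(BJ)/def2-SVP in the gas phase.

The verdicts can now be taken item by item. On the height: the blind forecast of 45.0 kcal/mol for the barrier in electronic energy above the minimum at the reactant end of the path at ωB97M-V/def2-TZVP//B3LYP-D3(BJ)/def2-SVP in the gas phase came out 7.3 kcal/mol too high. On the new bond of the ring: the blind forecast of 1.80 Å for C9-O8 at the transition state came out 0.02 Å too short, which counts as a hit. On the bond that opens: the forecast of 1.95 Å for N2-C9 came out exactly right, which counts as a hit. On the place of the saddle point along the path: the blind forecast that the transition state would be late does not hold: this is a central transition state.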